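Let me look at the step. Here it is as drawn: `CCC[N+:2]([BH-:6](C)C)=[CH2:5]>>CCC[N:2]([B:6](C)C)[CH3:5]`. N2 carries a propyl chain. C5 is a methylene end, double-bonded to N2. B6 carries two methyl groups and H6, and B6 is bonded to N2. N2 has the formal plus charge and B6 the formal minus charge. On the right both charges are gone, and C5 has become a methyl group on N2. So H6 leaves boron and lands on carbon. H6-C5 forms, B6-H6 breaks, and C5-N2 drops to a single bond.

The step drawn here, read from left to right, is a hydride shift from boron to carbon in the Lewis adduct of a borane and an imine. The step starts from the Lewis adduct of the borane and the imine, and the B-N bond stays; the saddle point and the path are computed here for that adduct alone, in the gas phase.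

I have one saddle point to deal with. How high does it stand? In which kind of energy do I quote it? From which minimum do I count? I take these one at a time.

I fix my convention now: unless something else is named, barriers are counted from the reactant at its lowest located minimum and given in electronic energy, in the gas phase, at ωB97M-V/def2-TZVP//B3LYP-D3(BJ)/def2-SVP. I start from the bare electronic energy, and the calculation gives a barrier that comes to 27.5 kcal/mol above the reactant at its lowest located minimum, in electronic energy at ωB97M-V/def2-TZVP//B3LYP-D3(BJ)/def2-SVP in the gas phase.

Now I walk through the kinds of energy, one term at a time. Zero-point energy is the first term to bring in. With it I have a barrier that comes to 26.0 kcal/mol above the reactant at its lowest located minimum, in electronic energy with zero-point energy at ωB97M-V/def2-TZVP//B3LYP-D3(BJ)/def2-SVP in the gas phase. The next term gives me a barrier that comes to 25.8 kcal/mol above the reactant at its lowest located minimum, in enthalpy at ωB97M-V/def2-TZVP//B3LYP-D3(BJ)/def2-SVP in the gas phase.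

Free energy comes after that. The free energy of activation is the Gibbs energy of the saddle point minus that of the starting minimum, both taken in the same standard state. In the harmonic treatment I get a barrier that comes to 26.3 kcal/mol above the reactant at its lowest located minimum, in free energy (harmonic, 1 atm) at ωB97M-V/def2-TZVP//B3LYP-D3(BJ)/def2-SVP in the gas phase. Then I treat the low modes after Grimme. That step brings me to a barrier that comes to 26.0 kcal/mol above the reactant at its lowest located minimum, in free energy (low modes after Grimme, 1 atm) at ωB97M-V/def2-TZVP//B3LYP-D3(BJ)/def2-SVP in the gas phase.

The standard state is the last thing to change. I move the harmonic free energy over and note a barrier that comes to 26.3 kcal/mol above the reactant at its lowest located minimum, in free energy (harmonic, 1 M) at ωB97M-V/def2-TZVP//B3LYP-D3(BJ)/def2-SVP in the gas phase. For the Grimme treatment I note a barrier that comes to 26.0 kcal/mol above the reactant at its lowest located minimum, in free energy (low modes after Grimme, 1 M) at ωB97M-V/def2-TZVP//B3LYP-D3(BJ)/def2-SVP in the gas phase.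

Now the zero. So far every count began at the reactant at its lowest located minimum. The path has a minimum of its own at its reactant end. I take that as a second starting point. On the path itself I read a barrier that comes to 25.6 kcal/mol above the minimum at the reactant end of the path, in electronic energy at ωB97M-V/def2-TZVP//B3LYP-D3(BJ)/def2-SVP in the gas phase.

Where does the step lead? It ends at `CCCN(C)B(C)C`, with boron still bonded to nitrogen. I note a reaction energy of -36.7 kcal/mol between the minima at the two ends of the path, in electronic energy at B3LYP-D3(BJ)/def2-SVP in the gas phase. I also note a reaction energy of -36.5 kcal/mol between the minima at the two ends of the path, in electronic energy at ωB97M-V/def2-TZVP//B3LYP-D3(BJ)/def2-SVP in the gas phase.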